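`C/[N:8]=[C:4](\C)[O:5][c:1]1ccccc1C=O`

Reading the drawing first. Ring carbon C1 carries O5, and the ring carbon next to it carries a formyl group; O5 links the ring to C4, which bears a methyl group and a double bond to N8, and N8 has a methyl group of its own: `C/[N:8]=[C:4](\C)[O:5][c:1]1ccccc1C=O>>C[N:8]([C:4](C)=[O:5])[c:1]1ccccc1C=O`. The step drawn here, read from left to right, is a Chapman rearrangement.

The reactant is an aryl imidate, and the four atoms N8, C4, O5 and C1 form an open chain in it. The product is an amide on the same ring, with the formyl group still on the neighbouring carbon. C1 passes from O5 to N8: C1-O5 breaks and C1-N8 forms, one bond of each kind. O5-C4 rises to a double bond, and C4-N8 drops to a single bond. In the product, N8 has three carbon neighbours: C1, C4 and its methyl carbon. C4 holds its methyl group, N8 and O5, now a carbonyl oxygen. Neither structure carries a formal charge.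

The barriers told here are electronic energies, all at B3LYP-D3(BJ)/def2-SVP; every barrier is taken from the reactant at its lowest located minimum; every structure stays as optimised in the gas phase; a solvent model changes the energy alone. This step has a barrier of 31.9 kcal/mol in the gas phase and one of 30.8 kcal/mol in a conductor-like polarizable continuum model of acetonitrile, a shift of -1.1 kcal/mol with the change of medium. Looking at all 151 counted steps of this class, eight of ten shifts lie from -3.5 kcal/mol to -1.1 kcal/mol, around a median of -2.1 kcal/mol; this step belongs to those counted and lies at the upper edge of that span. Where a further step of this class comes in, the class's rule gives that step's barrier in the conductor-like model of acetonitrile as the one in the gas phase less 2.1 kcal/mol, plus or minus 1.4 kcal/mol, the span's greatest distance from the median; no error of a continuum model is in that margin, only the spread of the shift; more than half of the median shift is margin here (1.4 kcal/mol of 2.1 kcal/mol): the direction carries to a further step, the size much less so. For the step at hand, 31.9 kcal/mol less 2.1 kcal/mol gives 29.8 kcal/mol; computed in the conductor-like model of acetonitrile, the barrier is 30.8 kcal/mol; the gap, 1.0 kcal/mol, lies inside the margin; without the 2.1 kcal/mol of the rule the gap is 1.1 kcal/mol.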